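Exam question: which bonds change in the step `C/[CH:4]=[CH:2]\[C:5](O)=[C:9](\N)O>>C[C@H:4]1[CH:2]=[C:5](O)[C@:9]1(N)O`, and what barrier does this step carry? The bonds at stake are C9-C4, which has to be made, and C9-C5, C5-C2 and C2-C4, which change their order. The bonds that change in this step: a carbon-carbon bond forms, a carbon-carbon single bond becomes a double bond and two carbon-carbon double bonds become single bonds; the members of its class, steps that start from one molecule, drawn from a public data set and recomputed here, share this pattern. Of a structure only the changing bonds, and which of them have an atom in common, decide on membership; 10 non-hydrogen atoms is the largest member's size.

The reactant is an open-chain diene. Its four reacting carbons run in a chain from C4 through C2 and C5 to C9, with double bonds at C2-C4 and C9-C5 and a single bond at C5-C2. C4, one end of the chain, carries a methyl group and one hydrogen. C2 carries one hydrogen, and C5 carries a hydroxyl group. C9, the other end, carries an amino group and a hydroxyl group. The product is a cyclobutene: C9-C4 forms between the two chain ends and closes a four-membered carbon ring. Inside that ring, C5-C2 rises to a double bond, while C9-C5 and C2-C4 each drop to a single bond. C4 and C9 are now both drawn as stereocentres, C4 bearing its methyl group and hydrogen, C9 its amino and hydroxyl groups.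

In this class one molecule passes through the saddle point; its barriers here are measured from the minimum at the reactant end of the path, at B3LYP-D3(BJ)/def2-SVP, gas phase, on that level's own geometries and harmonic frequencies. At absolute zero the vibrations still hold energy, the zero-point energy; its change up to the saddle point corrects the electronic barrier. The electronic barrier of this step, 45.6 kcal/mol, becomes 44.2 kcal/mol with zero-point energy: the correction amounts to -1.4 kcal/mol. 344 steps of the class are counted: their median correction is -1.3 kcal/mol, and four of five run from -1.8 kcal/mol to -0.8 kcal/mol; this step's correction lies inside that range. An estimate for a further step of the class: its electronic barrier with 1.3 kcal/mol taken off, give or take 0.5 kcal/mol; at least four counted steps in five bear that out. On this step the rule predicts 44.3 kcal/mol, the calculation finds 44.2 kcal/mol, 0.1 kcal/mol away, inside the margin.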